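The question: in the step `C=C[C:3]#[N+:1][O-:4].CN(C)/[CH:9]=[CH:5]/C=O>>C=C[C:3]1=[N:1][O:4][C@@H:9](N(C)C)[C@@H:5]1C=O`, which bonds change, and how high is the barrier?

The ring in which the bonds change has five atoms at the saddle point, and in the transition state the formyl group is s-trans to the reacting double bond beside it. Going round, the ring runs C3, N1, O4, C9, C5 and back to C3. Three of these atoms come from `C=C[C:3]#[N+:1][O-:4]`, a nitrile oxide: C3 is joined to N1 by a triple bond, N1 carries the formal plus charge, and O4 at the end of the chain carries the formal minus charge. C3 also bears a vinyl group. The other two atoms come from `CN(C)/[CH:9]=[CH:5]/C=O`: C9 and C5 are the two carbons of its double bond. C9 bears the dimethylamino group, C5 bears the formyl group, and these two groups stand trans across the double bond as drawn.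

Reading the product `C=C[C:3]1=[N:1][O:4][C@@H:9](N(C)C)[C@@H:5]1C=O` against these two partners gives the connections. C3 is bonded to C5 and O4 is bonded to C9, so two bonds form, and no bond breaks as drawn. C3-N1 is a double bond in the product, and C5-C9 drops to a single bond. N1-O4 is drawn as a single bond on both sides. The formal charges on N1 and O4 are gone in the product. The chain of three atoms and the pair of carbons have closed into a ring of one oxygen, one nitrogen and three carbons, an isoxazoline. In that ring O4 is next to C9, so the dimethylamino group stands on the carbon beside the ring oxygen, while the formyl group stands on C5, next to C3, which keeps the vinyl group. C9 and C5 are stereocentres in the product as drawn. None of the bonds inside the vinyl, formyl and dimethylamino groups changes as drawn. That much comes from the structures; the height of the barrier comes from the calculation.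

Each number in a solvent rests on single points at the gas-phase geometries, in electronic energy at B3LYP-D3(BJ)/def2-SVP, and is set against the gas phase; the barrier is counted from the complex of the two partners; up to 0.5 kcal/mol counts as about the same. The calculation finds a barrier of 17.0 kcal/mol in the gas phase. The conductor-like model lowers the barrier by 1.0 kcal/mol in acetonitrile and lowers it by 0.6 kcal/mol in toluene. SMD lowers the barrier by 1.0 kcal/mol in acetonitrile and leaves it unchanged to the tenth of a kcal/mol in toluene: the second counts as about the same as in the gas phase. For toluene SMD leaves the barrier 0.6 kcal/mol above the conductor-like model's, the larger of the two gaps between the models. By charge is meant the IAO charge. The labelled atoms are C3, N1 and O4 of the nitrile oxide chain and C9 and C5 of the carbon-carbon double bond; at them C3-C5 and O4-C9 form, C3-N1 is a triple bond as drawn in the reactant and a double bond in the product, and C5-C9 drops to a single bond. Signs aside, the labelled atoms bear 0.13 e less charge at the transition state than at the reactant end of the path. In every 100 steps computed alike whose labelled atoms bear over 0.10 e less charge, signs aside, at the transition state, acetonitrile in the conductor-like model lowers the barrier in 31, raises it in 33 and leaves it about the same in 36: this step belongs to the 31 with the lower barrier; in SMD acetonitrile lowers this step's barrier.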